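Let us begin with what the forecaster had in hand and what it lacked. It saw the two drawn structures, the list of bonds that change, the level and the medium. It saw no number from any calculation. You see the same drawings: the reactant is `C=[C:2]=[C:1](O)[N:6](C)[CH2:5]O` and the product is `C=[C:2](/[C:1](O)=[N:6]\C)[CH2:5]O`.

What can you read off these drawings yourself? In the reactant C5 is a methylene carbon that bears a hydroxyl group and is bonded to N6. N6 also bears a methyl group and is bonded to C1. C1 bears a hydroxyl group and is double-bonded to C2, and C2 is double-bonded to a terminal methylene carbon as well. In the product C5 is bonded to C2. So C5-N6 breaks and C5-C2 forms. The drawings also show that C1-C2 drops to a single bond and that C1-N6 rises to a double bond. The four reacting atoms, C5, N6, C1 and C2, make a ring of four at the transition state.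

How did the forecast go from there? The forecaster reasoned that a shift of a saturated carbon across a three-atom frame in a single event should be geometrically awkward and electronically unfavourable. It therefore expected a barrier above the usual pericyclic range. The forecaster thought that the hydroxyl group on C5 would support some positive character on the migrating carbon, and that the nitrogen lone pair and the hydroxyl group on C1 would support negative character on the frame. That polar flavour was expected to temper the cost, and the guessed barrier was set with that relief in mind.

And the look of the transition state? The forecaster judged the product to be the more stable side, so the transition state should not be late. It also reasoned that both changing bonds would have to be stretched for the carbon to swing over, so it guessed a central transition state. The breaking bond was expected to be the shorter of the two there.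

Now to the calculation, geometry first. The saddle point shows 2.19 Å for C5-N6 and 2.52 Å for C5-C2 at the transition state. How far has each bond changed there? A word on terms: by bond order is meant the Wiberg bond order in the IAO basis, by charge the IAO charge, at B3LYP-D3(BJ)/def2-SVP on the data set's geometries. The calculation gives a C5-N6 bond order of 0.40 at the transition state and a C5-C2 bond order of 0.24. On how far each has come: C5-N6 has made 60% of its change in bond order, and C5-C2 has made 24% of its change in bond order. Put as one figure, on average the two forming and breaking bonds stand at 42% of their change in bond order. The frame shows a C1-C2 bond order of 1.47 and a C1-N6 bond order of 1.33. What of the polar flavour? The calculation gives a charge of 0.07 e on C5, a charge of -0.15 e on C2 and a charge of -0.38 e on N6.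

Next you need energies, and a convention for them: what follows is electronic energy at B3LYP-D3/TZVP in the gas phase wherever nothing else is named, with each barrier counted from the reactant as the data set optimised it on its own. The saddle point and the energies, at B3LYP-D3/TZVP, come from the RGD1 data set, which assigned the saddle point to this reaction with a trained classifier and reports no path followed from it at a DFT level; ours, on the data set's geometries, are the bond orders and charges, at B3LYP-D3(BJ)/def2-SVP. The data set lists this step in the opposite direction: the side told here as the reactant is the one that it lists as the product, and the barrier told here is counted from the data set's own energies of the saddle point and of that side.

How high is the climb? The calculation gives a barrier in electronic energy at B3LYP-D3/TZVP in the gas phase (above the reactant as the data set optimised it on its own) that comes to 66.4 kcal/mol. For the two sides set against each other it gives a reaction energy in electronic energy at B3LYP-D3/TZVP in the gas phase (between the molecules of the two sides, each as the data set optimised it on its own) that comes to -25.4 kcal/mol. For the way back it gives a 91.8 kcal/mol reverse barrier in electronic energy at B3LYP-D3/TZVP in the gas phase (above the product as the data set optimised it on its own).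

Now take the items one at a time. On the barrier: the blind forecast of 42.0 kcal/mol for the barrier in electronic energy at B3LYP-D3/TZVP in the gas phase (above the reactant as the data set optimised it on its own) lies 24.4 kcal/mol under the calculated value. On the position of the transition state: the blind forecast that the transition state would be central holds: the transition state is central. On the breaking bond: the blind forecast of 2.02 Å for C5-N6 at the transition state is 0.17 Å shorter than the calculated value. On the forming bond: the forecast of 2.20 Å for C5-C2 is 0.32 Å shorter than the calculated value.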